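The case discussed here is `C[C:8]1=[CH:2][CH:3]=[C:5](C2CC2)[CH2:10][CH2:9]1.[CH:7]#[CH:1]>>C[c:8]1[cH:2][cH:3][c:5](C2CC2)[cH:10][cH:9]1.[CH2:7]=[CH2:1]`. The first molecule is a ring of six carbons. It carries a methyl group on C8 and a cyclopropyl group on C5, and its two drawn double bonds lie between C8 and C2 and between C3 and C5. The two ring carbons that give up hydrogen stand next to those substituted carbons: C9 is bonded to C8 and holds H9, and C10 is bonded to C5 and holds H10. The partner is a pair of carbons, C7 and C1, joined by a triple bond, each with one hydrogen and no other group. On the right of the reaction, the former H10 stands on C7 and the former H9 on C1. The C10-H10 and C9-H9 bonds break, the H10-C7 and H9-C1 bonds form, the C7-C1 triple bond drops to a double bond, and C10-C9 gains double-bond character as the ring becomes aromatic. As drawn, from left to right, this step is a transfer of two hydrogens from a cyclohexadiene to an alkyne, drawn as one step.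

How high is the barrier of this step? Does that height stay put when zero-point energy, enthalpy and free energy replace the bare electronic energy? What do the treatment of low modes and the standard state do to it, where does it stand at other levels of theory, and what do continuum solvent models do?

The starting figure needs a convention: unless something else is named, an energy here is an electronic energy at ωB97M-V/def2-TZVP on geometries from B3LYP-D3(BJ)/def2-SVP in the gas phase and a barrier is counted from the separated molecules. The calculation assigns the step a 33.1 kcal/mol barrier in electronic energy above the separated molecules at ωB97M-V/def2-TZVP//B3LYP-D3(BJ)/def2-SVP in the gas phase. Zero-point energy is the first correction, and the step then has a 30.5 kcal/mol barrier in electronic energy with zero-point energy above the separated molecules at ωB97M-V/def2-TZVP//B3LYP-D3(BJ)/def2-SVP in the gas phase. Turning to enthalpy, the step has a 29.6 kcal/mol barrier in enthalpy above the separated molecules at ωB97M-V/def2-TZVP//B3LYP-D3(BJ)/def2-SVP in the gas phase. Free energy comes next, with a 40.4 kcal/mol barrier in free energy (harmonic, 1 atm) above the separated molecules at ωB97M-V/def2-TZVP//B3LYP-D3(BJ)/def2-SVP in the gas phase.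

In the treatment of low modes after Grimme, each vibration's entropy lies between that of a harmonic oscillator and that of a free rotor, the softer the vibration the closer to the rotor, while zero-point energy and enthalpy stay harmonic. That treatment gives a 40.7 kcal/mol barrier in free energy (low modes after Grimme, 1 atm) above the separated molecules at ωB97M-V/def2-TZVP//B3LYP-D3(BJ)/def2-SVP in the gas phase. Two values remain, and they concern the standard state. On the harmonic footing the step has a 38.5 kcal/mol barrier in free energy (harmonic, 1 M) above the separated molecules at ωB97M-V/def2-TZVP//B3LYP-D3(BJ)/def2-SVP in the gas phase. With the low modes after Grimme it has a 38.8 kcal/mol barrier in free energy (low modes after Grimme, 1 M) above the separated molecules at ωB97M-V/def2-TZVP//B3LYP-D3(BJ)/def2-SVP in the gas phase.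

The next question is what other levels of theory give on the same structures. In the calculation, keeping the structures of the saddle point and of the minima on both sides as B3LYP-D3(BJ)/def2-SVP gave them, the barrier in electronic energy above the separated molecules in the gas phase is 22.4 kcal/mol at B3LYP-D3(BJ)/def2-SVP, 26.1 kcal/mol at B3LYP-D3(BJ)/def2-TZVP, 31.0 kcal/mol at M06-2X/6-31G(d), 32.7 kcal/mol at M06-2X/def2-TZVP and 33.1 kcal/mol at ωB97M-V/def2-TZVP. Set against the geometry's own level, in electronic energy in the gas phase, the change from B3LYP-D3(BJ)/def2-SVP to B3LYP-D3(BJ)/def2-TZVP//B3LYP-D3(BJ)/def2-SVP raises the barrier, counted from the separated molecules, by 3.7 kcal/mol. On that same reference, in electronic energy in the gas phase, the change from B3LYP-D3(BJ)/def2-SVP to M06-2X/6-31G(d)//B3LYP-D3(BJ)/def2-SVP raises the barrier, counted from the separated molecules, by 8.6 kcal/mol. The comparison extends one entry on: in electronic energy in the gas phase, the change from B3LYP-D3(BJ)/def2-SVP to M06-2X/def2-TZVP//B3LYP-D3(BJ)/def2-SVP raises the barrier, counted from the separated molecules, by 10.3 kcal/mol.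

Solvent models close the comparison. Going from the gas phase to a conductor-like polarizable continuum model of acetonitrile at B3LYP-D3(BJ)/def2-SVP, in electronic energy, raises the barrier, counted from the separated molecules, by 1.1 kcal/mol, and going from the gas phase to the SMD (solvation model based on density) continuum model of acetonitrile at B3LYP-D3(BJ)/def2-SVP, in electronic energy, raises the barrier, counted from the separated molecules, by 1.1 kcal/mol. Going from the gas phase to a conductor-like polarizable continuum model of toluene at B3LYP-D3(BJ)/def2-SVP, in electronic energy, moves the barrier, counted from the separated molecules, by 0.7 kcal/mol: the two values count as about the same, and going from the gas phase to the SMD (solvation model based on density) continuum model of toluene at B3LYP-D3(BJ)/def2-SVP, in electronic energy, moves the barrier, counted from the separated molecules, by 0.7 kcal/mol: the two values count as about the same.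

The step leads to a reaction energy that comes to -49.7 kcal/mol in electronic energy between the minima at the two ends of the path at ωB97M-V/def2-TZVP//B3LYP-D3(BJ)/def2-SVP in the gas phase. It also carries a reaction energy that comes to -54.2 kcal/mol in electronic energy between the minima at the two ends of the path at B3LYP-D3(BJ)/def2-SVP in the gas phase.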